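The hydrogen member is drawn as `O=[S@@:2]1[CH2:8][CH:9]=[CH:3][CH2:4][O:7]1>>O=[S:2]=[O:7].[CH2:8]=[CH:9][CH:3]=[CH2:4]`, the acetyl member as `CC(=O)[C:9]1=[CH:3][CH2:4][O:7][S@@:2](=O)[CH2:8]1>>CC(=O)[C:9]([CH:3]=[CH2:4])=[CH2:8].O=[S:2]=[O:7]`. As drawn, from left to right, either reaction is a retro-hetero-Diels-Alder loss of sulfur dioxide from a sultine to a diene.

Both members start from a six-membered ring made up of S2, C8, C9, C3, C4 and O7. In that ring the sulfur S2 is bonded to C8 and O7 and carries a further oxygen outside the ring, while C4 is the methylene carbon bonded to O7 and C8 the methylene carbon bonded to S2. A carbon-carbon double bond joins C9 and C3. The same two bonds break in both reactions, C8-S2 and C4-O7, and no new bond links two atoms that were apart. C8-C9 rises to a double bond, C3-C4 rises to a double bond, O7-S2 rises to a double bond, and C9-C3 drops to a single bond. The one group that is changed stands on C9: the hydrogen member has a hydrogen there, and the acetyl member has an acetyl group, joined through its carbonyl carbon. C9 lies next to C8, an atom that gives up its bond to S2. Both members release sulfur dioxide, made up of S2, O7 and the oxygen outside the ring. The hydrogen member also gives butadiene, and the acetyl member gives a diene with the acetyl group on C9, an inner carbon of the four-carbon chain.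

Which barrier is the lower is said only for gaps over 1.0 kcal/mol; both kinds of energy are computed on one set of geometries, optimised at B3LYP-D3(BJ)/def2-SVP, with the harmonic frequencies from there; every barrier below is computed at B3LYP-D3(BJ)/def2-SVP in the gas phase; both members' barriers are counted from the reactant at its lowest located minimum; for the free energies every molecule counts as an ideal gas at 1 atm and 298.15 K. The members are compared by their exo transition states, and the endo ones are left out. For the hydrogen member the barrier in electronic energy is 21.2 kcal/mol, for the acetyl member it is 24.7 kcal/mol; the hydrogen member's is the lower by 3.5 kcal/mol. In free energy the barrier is 19.2 kcal/mol for the hydrogen member and 22.4 kcal/mol for the acetyl member; the gap is 3.2 kcal/mol, and the lower barrier is the hydrogen member's. From electronic energy to free energy the hydrogen member's barrier moves by -2.0 kcal/mol and the acetyl member's by -2.3 kcal/mol: the gap (the acetyl member's barrier less the hydrogen member's) goes from +3.5 kcal/mol to +3.2 kcal/mol and so moves by 0.3 kcal/mol. For the 289 pairs counted in this class, which 249 reactions make up, the sizes of the moves have these medians: 1.9 kcal/mol for a barrier, 0.3 kcal/mol for a gap; for eight of ten gaps the move is 0.6 kcal/mol or less; among the 148 pairs with a called gap in electronic energy the order is the same in free energy for 138, the other way round for none and too close to call for 10; this pair is among those counted. When a further pair of the class is taken up, the gap in free energy is usually found within 0.6 kcal/mol of the gap in electronic energy; the barriers themselves move at least twice as far: 1.9 kcal/mol in the median against 0.3 kcal/mol; these numbers are on the change of the kind of energy alone, not on how true the harmonic treatment is. Worked on this pair: a move of 0.3 kcal/mol, within the allowance of 0.6 kcal/mol; and the order stands: the lower barrier is the hydrogen member's in electronic energy and in free energy.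

How often such an estimate holds was counted on some computed cases of the class; for further cases it may hold less often.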